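Read from the drawing, `C[S@@:5](=[O:8])[CH2:4]/[CH:6]=[CH:3]/C1OCCO1>>C[S:5][O:8][C@H:3](C1OCCO1)[CH:6]=[CH2:4]` places a methyl group and the oxygen O8 on the sulfur S5, which is also joined to the methylene carbon C4; C4 is attached to C6, C6 is double-bonded to C3, and C3 carries a dioxolane ring. The dioxolane ring and the methyl group keep all their drawn bonds. The step drawn here, read from left to right, is a [2,3]-sigmatropic rearrangement of an allylic sulfoxide or selenoxide (the Mislow-Evans type).

In the product, O8 links S5 to C3, and C4 has become a terminal methylene end. As drawn, C3-O8 forms and C4-S5 breaks, while C6-C4 rises to a double bond, C3-C6 drops to a single bond and S5-O8 drops to a single bond. At the transition state the reacting atoms form a ring of five atoms.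

The forecaster thought the dioxolane ring on C3 would give the forming carbon-oxygen bond no help. The forecaster reasoned that the sulfoxide would be the more stable isomer, so the forward step should cost energy. The forecaster pictured the soft carbon-sulfur bond as substantially loosened at the transition state. The stiff carbon-oxygen bond would only be beginning to form there. The breaking bond should therefore be further along than the forming one.

How far apart do the reacting atoms stand at the saddle point? The optimised structure has lengths of 2.09 Å for C3-O8 and 2.51 Å for C4-S5 at the transition state. For comparison, the breaking bond starts at a C4-S5 distance of 1.89 Å at the reactant end of the path, and the forming bond ends at a C3-O8 distance of 1.44 Å at the product end of the path. For the forming bond, the blind forecast of 2.05 Å for C3-O8 at the transition state came out 0.04 Å too short, which counts as a hit. The forecast of 2.35 Å for C4-S5 came out 0.16 Å too short.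

The charges are IAO charges and the bond orders are of Wiberg's kind, in the IAO basis, at B3LYP-D3(BJ)/def2-SVP. The saddle point carries a bond order of 0.34 for C3-O8 at the transition state and a bond order of 0.34 for C4-S5. Within the ring of reacting atoms, the calculation has a bond order of 1.49 for C6-C4, a bond order of 1.44 for C3-C6 and a bond order of 1.15 for S5-O8. C3-O8 has made 35% of its change in bond order, and C4-S5 has made 58% of its change in bond order. The blind forecast that C4-S5 would be further along than C3-O8 at the transition state holds: C4-S5 is further along than C3-O8 at the transition state. On average the two forming and breaking bonds stand at 47% of their change in bond order at the transition state; the transition state is central. The path runs in one stage.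

What happens to the charge on the sulfur-oxygen unit? For sulfur the comparison runs from S5 with a charge of 1.02 e at the reactant end of the path to S5 with a charge of 0.65 e at the transition state. For oxygen it runs from O8 with a charge of -0.87 e at the reactant end of the path to O8 with a charge of -0.71 e at the transition state.

The remaining questions are how high the step stands and where it ends. Here the level is ωB97M-V/def2-TZVP//B3LYP-D3(BJ)/def2-SVP in the gas phase, energies are told in electronic energy and a barrier is measured from the minimum at the reactant end of the path, save where something else is named. Across functionals and basis sets, one set of structures, the saddle point and the minima on both sides as optimised at B3LYP-D3(BJ)/def2-SVP, gives a barrier in electronic energy above the minimum at the reactant end of the path in the gas phase of 12.0 kcal/mol at B3LYP-D3(BJ)/def2-SVP, 19.6 kcal/mol at B3LYP-D3(BJ)/def2-TZVP, 19.2 kcal/mol at M06-2X/6-31G(d), 18.5 kcal/mol at ωB97X-D/def2-SVP and 25.9 kcal/mol at ωB97M-V/def2-TZVP. The blind forecast of 23.0 kcal/mol for the barrier in electronic energy above the minimum at the reactant end of the path at ωB97M-V/def2-TZVP//B3LYP-D3(BJ)/def2-SVP in the gas phase came out 2.9 kcal/mol too low. A continuum treatment can be set beside this: the barrier, counted from the reactant at its lowest located minimum, rises by 2.3 kcal/mol on the way from the gas phase into the SMD (solvation model based on density) continuum model of acetonitrile, at B3LYP-D3(BJ)/def2-SVP, in electronic energy. The step closes with a -0.1 kcal/mol reaction energy in electronic energy between the minima at the two ends of the path at ωB97M-V/def2-TZVP//B3LYP-D3(BJ)/def2-SVP in the gas phase. In solution an allylic sulfoxide is as a rule more stable than its sulfenate, so that rearrangement usually runs slightly uphill.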